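`C[SiH:9](C)[CH2:6]/[CH:1]=[CH:2]/c1cccc(Cl)c1`

Si9-C2 forms and Si9-C6 breaks in the reaction `C[SiH:9](C)[CH2:6]/[CH:1]=[CH:2]/c1cccc(Cl)c1>>C[SiH:9](C)[C@@H:2](c1cccc(Cl)c1)[CH:1]=[CH2:6]`. Read from left to right, the dimethylsilyl group starts on C6, a methylene carbon, and ends on C2, the carbon that carries the aryl ring. These two carbons stand at opposite ends of a three-carbon chain with C1 between them, so silicon has to pass from one end of that chain to the other. In the reactant, C6 is joined to C1 by a single bond, and C1 is joined to C2 by a double bond drawn trans. The product has these two bond types exchanged: C6-C1 rises to a double bond, and C1-C2 drops to a single bond.

The rest of the structure stays as it is drawn. Si9 keeps its two methyl groups and its hydrogen on both sides of the arrow. C6 holds two hydrogens, C1 and C2 hold one each, and none of them changes its carbon. The six-membered aryl ring, with its chlorine in the meta position, stays on C2. C6, C1 and C2 remain a connected chain, and reactant and product are isomers.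

The product differs from the reactant in two further respects. The chain now ends in a terminal vinyl group made up of C1 and C6. C2 has become a saturated carbon bearing four different groups: the hydrogen, the aryl ring, the vinyl group and the silyl group. The product is drawn as one enantiomer with a defined configuration at that carbon.

How high is the saddle point that joins these two structures?

Each number in a solvent rests on single points at the gas-phase geometries, in electronic energy at B3LYP-D3(BJ)/def2-SVP, and is set against the gas phase; the barrier is counted from the minimum at the reactant end of the path; up to 0.5 kcal/mol counts as about the same. For the passage of Si9 from C6 to C2, the calculation finds a barrier of 47.3 kcal/mol in the gas phase. For acetonitrile, the conductor-like model lowers the barrier by 1.4 kcal/mol; SMD lowers it by 1.2 kcal/mol. For toluene, the conductor-like model lowers the barrier by 0.7 kcal/mol; SMD leaves it unchanged to the tenth of a kcal/mol: the second counts as about the same as in the gas phase. In the conductor-like model the barrier comes out 0.7 kcal/mol lower in acetonitrile than in toluene. By charge is meant the IAO charge. The labelled atoms are, as drawn, Si9, C6, C1 and C2: Si9-C2 forms, Si9-C6 breaks, C6-C1 rises to a double bond, and C1-C2 drops to a single bond. At the transition state the labelled atoms bear 0.17 e more charge, signs aside, than at the reactant end of the path. Take 100 steps computed alike whose labelled atoms bear over 0.10 e more charge, signs aside, at the transition state: acetonitrile in the conductor-like model lowers the barrier in 62 of them, leaves it about the same in 21 and raises it in 17; this step is among the 62 with the lower barrier; in SMD acetonitrile lowers this step's barrier.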